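The diene `C/[CH:9]=[CH:5]/[CH:4]=[CH:6]/OC` carries a methoxy group on C6 and a methyl group on C9, and the aldehyde `[O:7]=[CH:8]C(F)F` carries a difluoromethyl group on C8. The second diene, `C/[CH:9]=[CH:5]/[CH:4]=[CH:6]/COC`, differs in one place: a methoxymethyl group stands on C6. The reaction of the methoxy member is drawn as `CO/[CH:6]=[CH:4]/[CH:5]=[CH:9]/C.FC(F)[CH:8]=[O:7]>>CO[C@H:6]1[CH:4]=[CH:5][C@@H:9](C)[C@H:8](C(F)F)[O:7]1`. Two bonds form, C9-C8 and C6-O7, and a six-membered ring closes. C5-C4 rises to a double bond, while C9-C5, C4-C6 and C8-O7 each drop to a single bond. The varied group sits on C6, an atom that gains a bond. In the methoxy diene the oxygen is bonded directly to C6, and in the methoxymethyl diene a saturated carbon stands between that oxygen and C6.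

The forecaster reasoned that the methoxy oxygen would conjugate directly into the diene. It reasoned that this oxygen would stabilize the cationic character developing at C6. The forecaster expected the methoxymethyl group to behave essentially like an alkyl substituent with only weak help to offer. The forecaster expected the methoxy member to have the lower barrier, and it guessed a size for the gap. Unless something else is named, barriers are counted from the separated molecules and given in electronic energy, in the gas phase, at ωB97M-V/def2-TZVP//B3LYP-D3(BJ)/def2-SVP. The blind forecast that the methoxy member would have the lower barrier holds: the barrier in electronic energy above the separated molecules at ωB97M-V/def2-TZVP//B3LYP-D3(BJ)/def2-SVP in the gas phase for the methoxy member, 15.2 kcal/mol, is lower than that for the methoxymethyl member, 19.4 kcal/mol. As to the size of the gap, the blind forecast of 5.0 kcal/mol for the gap by which the methoxy member would lie below the other, both barriers taken in electronic energy above the separated molecules at ωB97M-V/def2-TZVP//B3LYP-D3(BJ)/def2-SVP in the gas phase, came out 0.8 kcal/mol too large, which counts as a hit. In the calculation, the barrier in electronic energy above the separated molecules at ωB97M-V/def2-TZVP//B3LYP-D3(BJ)/def2-SVP in the gas phase of the methoxymethyl member lies 4.2 kcal/mol above that of the methoxy member.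

Each transition state is exo, with the difluoromethyl group as reference, and its reacting atoms form a ring of six atoms. The change sits on C6, and the bond to ask about next is C6-O7. C6-O7 at the transition state of the methoxymethyl member, 2.08 Å, is shorter than that bond at the transition state of the methoxy member, 2.13 Å. At the other new bond, C9-C8 at the transition state of the methoxy member, 2.05 Å, is shorter than that bond at the transition state of the methoxymethyl member, 2.11 Å. Bond orders are Wiberg bond orders in the IAO basis, at B3LYP-D3(BJ)/def2-SVP. The mean share of their change in bond order that the two forming bonds have made at the transition state of the methoxy member, 37%, and that at the transition state of the methoxymethyl member, 38%, are about the same. At the transition state of the methoxy member, C9-C8 is further along than C6-O7. On how evenly the two bonds change, the synchronicity at the transition state of the methoxymethyl member, 0.85, is larger than that at the transition state of the methoxy member, 0.72. The transition state is early in both members. Where the step ends, the reaction energy in electronic energy between the separate, relaxed molecules of the two sides at ωB97M-V/def2-TZVP//B3LYP-D3(BJ)/def2-SVP in the gas phase for the methoxy member, -36.4 kcal/mol, is lower than that for the methoxymethyl member, -32.8 kcal/mol. A second pair of barriers closes the account: the barrier in electronic energy above the separated molecules at B3LYP-D3(BJ)/def2-SVP in the gas phase for the methoxymethyl member, 11.1 kcal/mol, is higher than that for the methoxy member, 8.1 kcal/mol.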